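`C[Si](C)(C)C[C@H:8]1O[CH2:7][CH:2]=[CH:1]1`

Look at the ring first. It has five members, one of them oxygen, and both carbons beside that oxygen are saturated. C8 bears H8 and the trimethylsilylmethyl group, while C7 bears H7 and one further hydrogen. C8 is joined to C1 and C7 to C2, and C1 and C2 share the ring's double bond. The step as drawn is `C[Si](C)(C)C[C@H:8]1O[CH2:7][CH:2]=[CH:1]1>>C[Si](C)(C)C[c:8]1o[cH:7][cH:2][cH:1]1.[H][H]`.

As drawn, from left to right, this step is a loss of dihydrogen from a five-membered ring (a 1,4-elimination across the ring).

So H8-C8 and C7-H7 break and H8-H7 forms. C8-C1 and C2-C7 each gain double-bond character, and C1-C2 drops to a single bond, which leaves a furan ring.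

The forecaster pictured both bonds to hydrogen stretching in a single transition state. It reasoned that two strong bonds breaking at once would ask a great deal, with the hydrogens travelling toward each other and the ring flattening. The forecaster expected the trimethylsilylmethyl group on C8 to ease the climb slightly. The forecaster thought the furan ring would bring only a moderate gain against trading two bonds to carbon for one between the hydrogens. It concluded that the step should sit uphill overall.

Now for numbers. What follows is electronic energy at ωB97M-V/def2-TZVP on geometries from B3LYP-D3(BJ)/def2-SVP in the gas phase wherever nothing else is named, with each barrier counted from the reactant at its lowest located minimum. The climb itself is a barrier in electronic energy above the reactant at its lowest located minimum at ωB97M-V/def2-TZVP//B3LYP-D3(BJ)/def2-SVP in the gas phase that comes to 51.6 kcal/mol. The blind forecast of 46.0 kcal/mol for the barrier in electronic energy above the reactant at its lowest located minimum at ωB97M-V/def2-TZVP//B3LYP-D3(BJ)/def2-SVP in the gas phase lies 5.6 kcal/mol under the calculated value.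

A synthetic chemist will want to know what that figure becomes as the vibrations are brought in. The first stop is a barrier in electronic energy with zero-point energy above the reactant at its lowest located minimum at ωB97M-V/def2-TZVP//B3LYP-D3(BJ)/def2-SVP in the gas phase that comes to 46.8 kcal/mol. Next along the line stands a barrier in enthalpy above the reactant at its lowest located minimum at ωB97M-V/def2-TZVP//B3LYP-D3(BJ)/def2-SVP in the gas phase that comes to 46.5 kcal/mol. Then comes a barrier in free energy (harmonic, 1 atm) above the reactant at its lowest located minimum at ωB97M-V/def2-TZVP//B3LYP-D3(BJ)/def2-SVP in the gas phase that comes to 47.1 kcal/mol. Its counterpart for the other standard state is a barrier in free energy (harmonic, 1 M) above the reactant at its lowest located minimum at ωB97M-V/def2-TZVP//B3LYP-D3(BJ)/def2-SVP in the gas phase that comes to 47.1 kcal/mol.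

The treatment of low modes after Grimme gives each vibration an entropy between that of a harmonic oscillator and that of a free rotor, closer to the rotor the softer the vibration, while zero-point energy and enthalpy stay harmonic. With that treatment the calculation has a barrier in free energy (low modes after Grimme, 1 atm) above the reactant at its lowest located minimum at ωB97M-V/def2-TZVP//B3LYP-D3(BJ)/def2-SVP in the gas phase that comes to 47.1 kcal/mol. Beside it stands a barrier in free energy (low modes after Grimme, 1 M) above the reactant at its lowest located minimum at ωB97M-V/def2-TZVP//B3LYP-D3(BJ)/def2-SVP in the gas phase that comes to 47.1 kcal/mol.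

Now the method, on unchanged structures. On the geometries optimised at B3LYP-D3(BJ)/def2-SVP, the saddle point's and those of the minima on both sides, the barrier in electronic energy above the reactant at its lowest located minimum in the gas phase comes to 48.5 kcal/mol at B3LYP-D3(BJ)/def2-SVP, 51.5 kcal/mol at B3LYP-D3(BJ)/6-31G(d), 47.8 kcal/mol at PBE0-D3(BJ)/def2-TZVP and 51.6 kcal/mol at ωB97M-V/def2-TZVP. Taken one at a time, going from B3LYP-D3(BJ)/def2-SVP to B3LYP-D3(BJ)/6-31G(d)//B3LYP-D3(BJ)/def2-SVP, in electronic energy in the gas phase, raises the barrier, counted from the reactant at its lowest located minimum, by 3.0 kcal/mol. Next, going from B3LYP-D3(BJ)/def2-SVP to PBE0-D3(BJ)/def2-TZVP//B3LYP-D3(BJ)/def2-SVP, in electronic energy in the gas phase, moves the barrier, counted from the reactant at its lowest located minimum, by 0.7 kcal/mol, which counts as about the same.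

Solvent is the last thing to vary. Going from the gas phase to a conductor-like polarizable continuum model of acetonitrile at B3LYP-D3(BJ)/def2-SVP, in electronic energy, moves the barrier, counted from the reactant at its lowest located minimum, by 0.4 kcal/mol, which counts as about the same, and going from the gas phase to the SMD (solvation model based on density) continuum model of acetonitrile at B3LYP-D3(BJ)/def2-SVP, in electronic energy, moves the barrier, counted from the reactant at its lowest located minimum, by 0.3 kcal/mol, which counts as about the same. For the second solvent, going from the gas phase to a conductor-like polarizable continuum model of toluene at B3LYP-D3(BJ)/def2-SVP, in electronic energy, moves the barrier, counted from the reactant at its lowest located minimum, by 0.2 kcal/mol, which counts as about the same, and going from the gas phase to the SMD (solvation model based on density) continuum model of toluene at B3LYP-D3(BJ)/def2-SVP, in electronic energy, moves the barrier, counted from the reactant at its lowest located minimum, by 0.1 kcal/mol, which counts as about the same.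

The step ends in the furan and dihydrogen. For that end point the calculation reports an 8.7 kcal/mol reaction energy in electronic energy between the minima at the two ends of the path at B3LYP-D3(BJ)/def2-SVP in the gas phase. Beside it stands a 9.9 kcal/mol reaction energy in electronic energy between the minima at the two ends of the path at ωB97M-V/def2-TZVP//B3LYP-D3(BJ)/def2-SVP in the gas phase. Last comes an 11.9 kcal/mol reaction energy in electronic energy between the separate, relaxed molecules of the two sides at ωB97M-V/def2-TZVP//B3LYP-D3(BJ)/def2-SVP in the gas phase. The blind forecast of 13.0 kcal/mol for the reaction energy in electronic energy between the separate, relaxed molecules of the two sides at ωB97M-V/def2-TZVP//B3LYP-D3(BJ)/def2-SVP in the gas phase lies 1.1 kcal/mol over the calculated value and counts as a hit.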